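A: Read `CC(=O)O[C:2]1=[CH:7][C@H:9]([B:8](C)C)[CH:4]=[CH:3]1>>CC(=O)O[C:2]1=[CH:3][C@@H:4]([B:8](C)C)[CH:9]=[CH:7]1` from the left. The ring has five members. The dimethylboryl group sits on C9, a ring carbon that also bears a hydrogen, and C9 has C4 and C7 as its ring neighbours. C4 and C7 each bear a hydrogen. The acetoxy group sits on C2, which is bonded to neither C9 nor C4.

B: Which bonds change?

A: B8-C4 forms and B8-C9 breaks. C4-C3 drops to a single bond, C2-C7 drops to a single bond, C9-C7 rises to a double bond and C3-C2 rises to a double bond.

B: What do we call that?

A: The step drawn here, read from left to right, is a [1,5]-sigmatropic shift of a boryl group around a cyclopentadiene ring. The two sides of this step are mirror images of one molecule, which a drawing without stereo marks does not show: the step is degenerate.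

B: What would one look for from the structures alone?

A: The forecaster pictured a bridged transition state with boron over the C9-C4 edge. It reasoned that the empty p orbital on boron would accept electron density from the ring. It thought that the ester oxygen on C2 would feed that bridged structure. The forecaster reasoned that moving boron from C9 to C4 would give the mirror image of the starting material, so the two sides should be equal in energy.

B: How high is the saddle point, then?

A: What follows is electronic energy at ωB97M-V/def2-TZVP on geometries from B3LYP-D3(BJ)/def2-SVP in the gas phase wherever nothing else is named, with each barrier counted from the reactant at its lowest located minimum. The calculation finds a 5.1 kcal/mol barrier in electronic energy above the reactant at its lowest located minimum at ωB97M-V/def2-TZVP//B3LYP-D3(BJ)/def2-SVP in the gas phase. As to the barrier, the blind forecast of 12.0 kcal/mol for the barrier in electronic energy above the reactant at its lowest located minimum at ωB97M-V/def2-TZVP//B3LYP-D3(BJ)/def2-SVP in the gas phase was 6.9 kcal/mol too high.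

B: That is the bare electronic energy. What do the other kinds of energy give?

A: Next comes a 4.8 kcal/mol barrier in electronic energy with zero-point energy above the reactant at its lowest located minimum at ωB97M-V/def2-TZVP//B3LYP-D3(BJ)/def2-SVP in the gas phase. Then comes a 4.4 kcal/mol barrier in enthalpy above the reactant at its lowest located minimum at ωB97M-V/def2-TZVP//B3LYP-D3(BJ)/def2-SVP in the gas phase. The free energy of activation is the free-energy difference between the saddle point and the reactant minimum, the quantity on which a rate constant depends. Here the step has a 5.6 kcal/mol barrier in free energy (harmonic, 1 atm) above the reactant at its lowest located minimum at ωB97M-V/def2-TZVP//B3LYP-D3(BJ)/def2-SVP in the gas phase.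

B: And the low modes?

A: The calculation has a 5.4 kcal/mol barrier in free energy (low modes after Grimme, 1 atm) above the reactant at its lowest located minimum at ωB97M-V/def2-TZVP//B3LYP-D3(BJ)/def2-SVP in the gas phase.

B: And the standard state?

A: The step has a 5.6 kcal/mol barrier in free energy (harmonic, 1 M) above the reactant at its lowest located minimum at ωB97M-V/def2-TZVP//B3LYP-D3(BJ)/def2-SVP in the gas phase, alongside a 5.4 kcal/mol barrier in free energy (low modes after Grimme, 1 M) above the reactant at its lowest located minimum at ωB97M-V/def2-TZVP//B3LYP-D3(BJ)/def2-SVP in the gas phase.

B: Same geometries, other levels?

A: On the geometries optimised at B3LYP-D3(BJ)/def2-SVP, the saddle point's and those of the minima on both sides, the barrier in electronic energy above the reactant at its lowest located minimum in the gas phase comes to 5.5 kcal/mol at B3LYP-D3(BJ)/def2-SVP, 3.4 kcal/mol at M06-2X/6-31G(d), 3.6 kcal/mol at PBE0-D3(BJ)/def2-TZVP and 5.1 kcal/mol at ωB97M-V/def2-TZVP. Set against B3LYP-D3(BJ)/def2-SVP, M06-2X/6-31G(d)//B3LYP-D3(BJ)/def2-SVP lowers the barrier, counted from the reactant at its lowest located minimum, by 2.1 kcal/mol, both in electronic energy in the gas phase. Set against B3LYP-D3(BJ)/def2-SVP, PBE0-D3(BJ)/def2-TZVP//B3LYP-D3(BJ)/def2-SVP lowers the barrier, counted from the reactant at its lowest located minimum, by 1.9 kcal/mol, both in electronic energy in the gas phase.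

B: And the continuum solvents?

A: Going from the gas phase to a conductor-like polarizable continuum model of acetonitrile at B3LYP-D3(BJ)/def2-SVP, in electronic energy, moves the barrier, counted from the reactant at its lowest located minimum, by 0.5 kcal/mol, which counts as about the same. Going from the gas phase to the SMD (solvation model based on density) continuum model of acetonitrile at B3LYP-D3(BJ)/def2-SVP, in electronic energy, moves the barrier, counted from the reactant at its lowest located minimum, by 0.4 kcal/mol, which counts as about the same.

B: The second solvent?

A: Going from the gas phase to a conductor-like polarizable continuum model of toluene at B3LYP-D3(BJ)/def2-SVP, in electronic energy, moves the barrier, counted from the reactant at its lowest located minimum, by 0.3 kcal/mol, which counts as about the same. Going from the gas phase to the SMD (solvation model based on density) continuum model of toluene at B3LYP-D3(BJ)/def2-SVP, in electronic energy, moves the barrier, counted from the reactant at its lowest located minimum, by 0.1 kcal/mol, which counts as about the same.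

B: Where does the step lead?

A: The step shows a reaction energy in electronic energy between the minima at the two ends of the path at B3LYP-D3(BJ)/def2-SVP in the gas phase that comes to 0.2 kcal/mol. It also shows a reaction energy in electronic energy between the minima at the two ends of the path at ωB97M-V/def2-TZVP//B3LYP-D3(BJ)/def2-SVP in the gas phase that comes to -0.1 kcal/mol. The two sides show a reaction energy in electronic energy between the separate, relaxed molecules of the two sides at ωB97M-V/def2-TZVP//B3LYP-D3(BJ)/def2-SVP in the gas phase that comes to 0.0 kcal/mol. The blind forecast of 0.0 kcal/mol for the reaction energy in electronic energy between the separate, relaxed molecules of the two sides at ωB97M-V/def2-TZVP//B3LYP-D3(BJ)/def2-SVP in the gas phase was exactly right, which counts as a hit.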